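How far along its path does the saddle point of this step lie, and where does that stand among the other steps of its class?

Let us start at the reactant end of the path, where every atom still belongs to one of two molecules and each bond is as drawn on the left of this scheme: `[CH:4]#[N+:1][S-:9].Cc1cccc([C:5](C)=[O:8])c1>>Cc1cccc([C@:5]2(C)[S:9][N:1]=[CH:4][O:8]2)c1`. The step drawn here, read from left to right, is a 1,3-dipolar cycloaddition of a nitrile sulfide to a carbonyl group.

Take the nitrile sulfide on its own. It is a chain of three heavy atoms. C4 stands at one end, carrying one hydrogen and a triple bond to N1. N1 stands in the middle with a formal positive charge, and a single bond joins it to S9. S9 stands at the other end of the chain and bears the formal negative charge.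

The other molecule is a ketone. Its carbonyl carbon, C5, is doubly bonded to O8 and carries two groups, a methyl group and a benzene ring. That ring bears a methyl group of its own, meta to the ring carbon joined to C5. C5 has no hydrogen on it, and O8 has no other neighbour.

Now read across the arrow. The two ends of the chain each take up one atom of the carbonyl group, crosswise in the sense that carbon goes to oxygen and sulfur goes to carbon. C4-O8 forms, joining the carbon of the chain to the carbonyl oxygen. S9-C5 forms, joining the sulfur to the carbonyl carbon. No bond breaks. O8-C5 drops to a single bond, and C4-N1, triple on the left, is a double bond on the right. The nitrogen-sulfur link is drawn single on both sides, and the formal charges are gone in the product.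

The product holds a five-membered ring of two carbons, one oxygen, one nitrogen and one sulfur. Walking round it from C5, one meets S9, N1, C4 and O8, and then C5 again. C5 now carries four single bonds, to S9, to O8, to the methyl group and to the benzene ring, and it is drawn as a stereocentre. C4 keeps its hydrogen. The methyl group and the benzene ring on C5 are the same on the right as on the left. The two bonds to follow along the path are C4-O8 and S9-C5.

At B3LYP-D3(BJ)/def2-SVP in the gas phase: electronic energies, counted from the complex of the two partners; a bond's progress is the share made of its change in Wiberg bond order between the path's two ends. The barrier comes to 13.6 kcal/mol, the reaction energy to -20.7 kcal/mol. At the saddle point C4-O8 measures 1.88 Å (bond order 0.37) and S9-C5 measures 2.79 Å (bond order 0.25). 31%: so far, on the mean, the two forming bonds have come at the saddle point; over 56 steps of the class, computed alike, the median is 32%, and the middle eight tenths run from 29% to 34%: this step lies inside that span. These steps split at their median reaction energy, -23.5 kcal/mol: the more downhill half has its saddle points at a median of 31%, the other half at 32%: within a point of each other: in this class the two halves do not part; this step is of the less downhill half. Beside two other classes computed alike, from the most downhill on, each with its median reaction energy and the median of how far the bonds have come at its saddle points: 52 steps of the kind a hydroboration of an alkyne by a free monomeric borane, boron and hydrogen adding to one side over four centres: -48.6 kcal/mol, 28%; this step's own class, 56 steps: -23.5 kcal/mol, 32%; 50 steps of the kind a 1,2-shift of silicon from carbon to oxygen in an acylsilane: +32.5 kcal/mol, 56%. In this step's class the bonds have come within 3 points of the class's median in eight of ten or more of the steps: so much to allow for on a next step of the class. On the same geometries the more reliable ωB97M-V/def2-TZVP gives this step a reaction energy of -29.3 kcal/mol. At ωB97M-V/def2-TZVP the median reaction energy for this step's class would be about -36 kcal/mol in place of -23.5 kcal/mol.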